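Two bonds have to be made in `C[C:3]#[N+:1][S-:4].COC(=O)[C:2]#[C:6]C(F)(F)F>>COC(=O)[c:2]1[s:4][n:1][c:3](C)[c:6]1C(F)(F)F`: C3-C6 and S4-C2. Neither reactant loses an atom, and the drawn change breaks nothing outright. The two other bonds that change are the triple bonds of the starting materials, C3-N1 and C6-C2, and each stays a link between the same two atoms. In the product as drawn, C3-N1 drops to a double bond and C6-C2 drops to a double bond.

Take the reactants in turn. `C[C:3]#[N+:1][S-:4]` is a chain of four heavy atoms: a methyl group on C3, C3 triply bonded to N1, and N1 singly bonded to S4. It bears a formal positive charge on N1 and a formal negative charge on S4, and C3 and S4 are its two ends, with N1 between them. `COC(=O)[C:2]#[C:6]C(F)(F)F` is an alkyne with two different ends: C2 carries the ester group and C6 carries the trifluoromethyl group. The two reactants can meet end to end in two ways, and the drawn product records one of them: S4 bonds to C2, the carbon with the ester group, and C3 bonds to C6, the carbon with the trifluoromethyl group. The product `COC(=O)[c:2]1[s:4][n:1][c:3](C)[c:6]1C(F)(F)F` is a five-membered ring that runs C2, S4, N1, C3, C6 and back to C2. The ester group stands on C2, the trifluoromethyl group on C6 and the methyl group on C3, and each is carried through untouched. C3-C6 and S4-C2 form in the same step, and this step is the whole of the change from the two reactants to the ring.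

What remains to ask is how high its barrier stands. No structure was relaxed in a solvent: each number there rests on single points at the gas-phase geometries and is set against the gas phase; energies are electronic, at B3LYP-D3(BJ)/def2-SVP, the barrier counted from the complex of the two partners; 0.5 kcal/mol or less counts as about the same. The calculation finds a barrier of 8.8 kcal/mol in the gas phase for this step. In acetonitrile the conductor-like model raises the barrier by 1.1 kcal/mol and SMD raises it by 1.8 kcal/mol. In toluene the conductor-like model raises the barrier by 0.5 kcal/mol and SMD raises it by 1.1 kcal/mol: the first counts as about the same as in the gas phase. Acetonitrile leaves the barrier 0.6 kcal/mol above where toluene leaves it, both in the conductor-like model. The charges are IAO charges. The labelled atoms are, as drawn, C3, N1 and S4 of the sulfur-bearing reactant and C2 and C6 of the alkyne, where C3-C6 and S4-C2 form and C3-N1 and C6-C2 each drop to a double bond. At the transition state the labelled atoms bear about as much charge, signs aside, as at the reactant end of the path. Take 100 steps computed alike whose labelled atoms bear about as much charge, signs aside, at the transition state: acetonitrile in the conductor-like model lowers the barrier in 48 of them, leaves it about the same in 35 and raises it in 17; this step is among the 17 with the higher barrier; in SMD acetonitrile raises this step's barrier.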